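Let us start where the forecaster started. It had the drawn structures of the two molecules, the list of bonds that change and the question, and it had no number from the calculation in front of it. We put the same drawing on the board: `F[C:6]([CH:5]=[CH2:4])=[CH2:2].Brc1ccc(C[CH:1]=[O:7])cc1>>F[C:6]1=[CH:5][CH2:4][C@H:1](Cc2ccc(Br)cc2)[O:7][CH2:2]1`. Partner A is `[CH2:4]=[CH:5][C:6](=[CH2:2])F`, which bears C2, C4, C5 and C6, and partner B is `[O:7]=[CH:1]Cc1ccc(Br)cc1`, which bears C1 and O7.

Let us walk through what we can read off the drawing. Partner A carries its fluorine on C6. C6 is doubly bonded to C2, C5 is doubly bonded to C4, and a single bond joins C5 and C6. Partner B is an aldehyde: C1 is doubly bonded to O7 and carries a methylene group, which leads on to a para-bromophenyl ring. To the right of the arrow we see a ring of six atoms, running C1, C4, C5, C6, C2, O7. Two bonds form, C4-C1 and C2-O7. C5-C6 rises to a double bond. C4-C5 drops to a single bond, C6-C2 drops to a single bond and C1-O7 drops to a single bond. The step drawn here, read from left to right, is a hetero-Diels-Alder reaction of a diene with a heterodienophile.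

What can somebody make of this with only the board to go on? The forecaster reasoned that a carbonyl group was a poor dienophile on its own, so the barrier should stand above that of a comparable carbon-carbon case. The forecaster thought that the fluorine on C6 would push electron density toward C2, the terminus that had to bond to O7. The forecaster judged O7 to be the less electrophilic end of the dienophile. The forecaster reasoned that the carbonyl carbon C1 was the natural electrophilic site and would pair with C4. It expected C4-C1 to be comparatively short at the transition state, while C2-O7 should stay longer at that weaker pairing. The forecaster concluded that a barrier of that kind and an exothermic ring formation should put the transition state at the centre of the path.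

Now we turn to the calculation, and we take the height of the climb. Unless something else is named, barriers are counted from the separated molecules and given in enthalpy, in the gas phase, at ωB97M-V/def2-TZVP//B3LYP-D3(BJ)/def2-SVP. Level after level on the same structures (the saddle point and the minima on both sides, from B3LYP-D3(BJ)/def2-SVP), the barrier in enthalpy above the separated molecules in the gas phase reads 22.7 kcal/mol at B3LYP-D3(BJ)/def2-SVP, 29.0 kcal/mol at M06-2X/def2-TZVP, 23.4 kcal/mol at PBE0-D3(BJ)/def2-TZVP, 26.1 kcal/mol at ωB97X-D/def2-SVP and 28.9 kcal/mol at ωB97M-V/def2-TZVP. The blind forecast of 26.0 kcal/mol for the barrier in enthalpy above the separated molecules at ωB97M-V/def2-TZVP//B3LYP-D3(BJ)/def2-SVP in the gas phase lies 2.9 kcal/mol under the calculated value.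

From the barrier we look across to the other side of the arrow, where the calculation has a reaction energy of -23.5 kcal/mol between the separate, relaxed molecules of the two sides, in enthalpy at ωB97M-V/def2-TZVP//B3LYP-D3(BJ)/def2-SVP in the gas phase.

Next we take the saddle point apart into its two molecules and ask what each one pays for its shape there. The electronic distortion energy of partner A at B3LYP-D3(BJ)/def2-SVP in the gas phase, 27.6 kcal/mol, is larger than that of partner B, 15.5 kcal/mol. Set against both stands an electronic interaction energy of -21.6 kcal/mol between the two distorted partners at the transition state at B3LYP-D3(BJ)/def2-SVP in the gas phase. And which pair of frontier orbitals lies nearer in energy in the separated molecules? The gap from the HOMO of partner A to the LUMO of partner B at B3LYP-D3(BJ)/def2-SVP, 5.7 eV, is larger than the gap from the HOMO of partner B to the LUMO of partner A at B3LYP-D3(BJ)/def2-SVP, 5.3 eV.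

Let us follow the reaction path itself. Along it, the path has a single stage. We go to the top of the climb and look at the geometry. At the carbon end of the growing ring, the optimised structure has C4-C1 at 2.03 Å at the transition state. The forecast of 2.07 Å for C4-C1 is 0.04 Å longer than the calculated value and counts as a hit. At the oxygen end, the same structure has C2-O7 at 2.05 Å. The forecast of 2.28 Å for C2-O7 is 0.23 Å longer than the calculated value. For scale, we write beside them C4-C1 at 1.53 Å at the product end of the path and C2-O7 at 1.41 Å.

Then we look at the electrons, and we fix our terms on the board: by bond order is meant the Wiberg bond order in the IAO basis, by charge the IAO charge, at B3LYP-D3(BJ)/def2-SVP. Charge has moved between the molecules by this point: partner A has given up 0.21 e of charge at the transition state, and partner B has taken up 0.21 e of charge at the transition state. The new bonds carry C4-C1 with a bond order of 0.49 at the transition state and C2-O7 with a bond order of 0.36. Inside partner A we find C5-C6 with a bond order of 1.39, C4-C5 with a bond order of 1.41 and C6-C2 with a bond order of 1.43. The old carbonyl group of partner B has C1-O7 with a bond order of 1.43.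

How far along the path do these numbers place us? C4-C1 has made 49% of its change in bond order, and C2-O7 has made 37% of its change in bond order. The two forming bonds have made 43% of their change in bond order on average. The blind forecast that the transition state would be central holds: this is a central transition state.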